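In the reaction `O[C@H]1[C@H]([C@@H](O[C@@H]1CO)c1c([C:6]#[CH:7])c(C(N)=O)ncc1)O.c1c(ccc([N:4]=[N+:8]=[N-:3])c1)OC>>[cH:7]1[c:6]([n:3][n:8][n:4]1-c1ccc(OC)cc1)-c1c(ccnc1C(N)=O)[C@H]1[C@H](O)[C@H](O)[C@H](O1)CO`, the bonds to be made are C7-N4 and C6-N3. Nothing is drawn as breaking outright: C7-C6 is a triple bond in the substrate, N4-N8 and N8-N3 are double bonds in the anisyl azide, and each of these atom pairs remains joined in the product. This is a cycloaddition of an azide to a terminal alkyne that gives the 1,4-triazole. The product holds a new five-membered ring.

The drawn product fixes which atoms pair up: C7, which carries a hydrogen, bonds to N4, which carries the methoxyphenyl ring, and C6 bonds to N3, the terminal nitrogen of the azide. N8 is the formally positive central nitrogen, and N3 is formally negative. C6 is bonded to a carbon of the pyridine ring. The two ring carbons next to that position both bear substituents: one the primary carboxamide group, the other an oxolane ring with hydroxyl groups and a hydroxymethyl group. The source of both geometries and energies is a neural network potential named OrbMol v2. The potential stands in for ωB97M-V/def2-TZVPD. Geometries and energies both include a correction from a small network trained on similar steps at the potential's target DFT level.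

This leaves several questions for the saddle point. How close have the atoms of each new bond come? Does the carbon with the hydrogen or the carbon with the pyridine ring stand nearer to its nitrogen? C6-N3 in the transition state, 2.19 Å, is longer than C7-N4, 2.07 Å. For comparison, the product has C7-N4 of length 1.34 Å in the path's last minimum, with a C6-N3 distance of 1.36 Å in the path's last minimum.

How much bonding do these distances carry, and what remains of the multiple bonds of the two partners? Throughout, GFN2-xTB gave the Wiberg bond orders and the charges. The new bonds show a C7-N4 bond order of 0.29 at the saddle and a C6-N3 bond order of 0.23. For the bonds present in the partners, the computation yields a C7-C6 bond order of 2.50, an N4-N8 bond order of 1.43 and an N8-N3 bond order of 2.12.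

Which partner gives electrons to the other in this arrangement? The anisyl azide has given up electron density at the saddle point, and the substrate has taken up electron density at the transition state.

What remains open is the energy: how high is the climb, and where does the step finish? Turning to energy, gas-phase electronic energy is meant, counted from the partners' complex. The step faces a 24.2 kcal/mol barrier. For the step as a whole, the computation finds an energy change of -66.2 kcal/mol, from the first minimum to the last. The start is one located arrangement of the partners, in one conformer, which need not be the lowest.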